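Which bonds does the step `C[C:5]#[N+:7][CH-:2]/[CH:6]=[C:4](/c1ccc(F)cc1)[CH3:8]>>C/[CH:5]=[N:7]/[CH:2]=[CH:6]\[C:4](c1ccc(F)cc1)=[CH2:8]` make and break, and what does the calculation give for it?

C8 is a methyl group on C4, and C4 also bears a para-fluorophenyl group and a double bond to C6. C5 bears a methyl group of its own and a triple bond to N7. As drawn, from left to right, this step is a [1,6] shift of hydrogen from a methyl group, cis to the dipole on the far carbon of the vinyl group, to the nitrile carbon of a C-vinyl nitrile ylide, giving a 2-azatriene.

The reactant is an open chain of six atoms, C8, C4, C6, C2, N7 and C5, and it carries two formal charges: a positive one on N7 and a negative one on C2. C2 bears one hydrogen and stands between N7 and C6. The product is an open chain too, with no formal charge anywhere. H8-C5 is the new bond, and C5 becomes a carbon with one hydrogen, a methyl group and a double bond to N7. H8-C8 breaks: H8 passes from C8 to C5, and C8 is left as a methylene end. C8-C4 rises to a double bond, C4-C6 drops to a single bond, and C6-C2 rises to a double bond. In the azatriene, N7 is the nitrogen of the chain, with a double bond to C5 and a single bond to C2.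

The energies are electronic, in the gas phase; the geometries come from B3LYP-D3(BJ)/def2-SVP and stay the same at both levels; a reaction energy is the difference between the reactant and the product, each at its lowest located minimum. This step's reaction energy reads -18.9 kcal/mol at B3LYP-D3(BJ)/def2-SVP and -25.9 kcal/mol at ωB97M-V/def2-TZVP: a shift of -7.0 kcal/mol. For this class (166 counted steps), the shift has its median at -4.0 kcal/mol; -5.5 kcal/mol to -2.6 kcal/mol holds eight of ten; this step is among those counted and lies under that span. As to a further step of the class, take 4.0 kcal/mol off the value at B3LYP-D3(BJ)/def2-SVP, and the result estimates that step's reaction energy at ωB97M-V/def2-TZVP, allowing 1.5 kcal/mol, as far as that span reaches from the median; the margin is on the shift between the two levels alone, not on how accurate either level is. Applied to this step, the rule turns -18.9 kcal/mol into -22.9 kcal/mol (less 4.0 kcal/mol); the value computed at ωB97M-V/def2-TZVP is -25.9 kcal/mol, 3.0 kcal/mol away, outside the margin; without the median shift the two values lie 7.0 kcal/mol apart.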